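`CC[N+:8](=[CH2:4])[O-:9].Fc1ccccc1[C:6]#[CH:2]`

The ring of atoms in which the bonds change has five members, C4, N8, O9, C6 and C2, and all of them can be picked out of the reaction as drawn: `CC[N+:8](=[CH2:4])[O-:9].Fc1ccccc1[C:6]#[CH:2]>>CC[N:8]1[CH2:4][CH:2]=[C:6](c2ccccc2F)[O:9]1`. As drawn, from left to right, this step is a 1,3-dipolar cycloaddition of a nitrone to an alkyne. In the nitrone `[CH2:4]=[N+:8]([O-:9])CC`, N8 carries the ethyl group and a formal positive charge; it is joined by a double bond to the methylene carbon C4 and by a single bond to O9, which carries the formal negative charge. In the alkyne `[CH:2]#[C:6]c1ccccc1F`, C2 and C6 are linked by a triple bond. C2 is the terminal carbon with its hydrogen, and C6 carries the benzene ring, whose fluorine stands on the ring carbon next to the point of attachment. In the product `CC[N:8]1[CH2:4][CH:2]=[C:6](c2ccccc2F)[O:9]1`, C4 is bonded to C2 and O9 to C6, which closes the ring, and C2-C6 is drawn as a double bond. The ethyl group stays on N8 and the fluorinated ring stays on C6. Two bonds form, C4-C2 and O9-C6. C4-N8 drops to a single bond.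

The drawing leaves open how the path runs from one side to the other. To follow it in numbers, a convention comes in: barriers are counted from the complex of the two partners; unless something else is named they are given in electronic energy, in the gas phase, at B3LYP-D3(BJ)/def2-SVP. For the two forming bonds, bond orders are Wiberg bond orders in the IAO basis.

Where does the transition state lie? The transition state is reached at 36% of the stretch of the path in which the bonds change. At this place on the path, the atom pairs to look at are C4 with C2 and O9 with C6: 36% into the stretch of the path in which the bonds change, the electronic energy at B3LYP-D3(BJ)/def2-SVP in the gas phase stands at 13.8 kcal/mol above the complex of the two partners; C4-C2 is 2.08 Å long (bond order 0.41), O9-C6 is 2.31 Å long (0.23).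

How high is the barrier? The calculation finds a barrier above the complex of the two partners, in electronic energy at B3LYP-D3(BJ)/def2-SVP in the gas phase that comes to 13.8 kcal/mol. Right beside it stands a barrier above the complex of the two partners, in electronic energy at ωB97M-V/def2-TZVP//B3LYP-D3(BJ)/def2-SVP in the gas phase that comes to 18.0 kcal/mol.

Is the transition state early or late? Early or late is judged here by the bond orders: on average the two forming bonds have come 31% of their way at the transition state (early under 40%, late over 60%), which makes it early; the place on the way, in per cent of the stretch, is a second measure. Which of the two new bonds has come further at that point? At the transition state, C4-C2 is further along than O9-C6. Do the two bonds change together or one after the other? Along the path O9-C6 lags behind C4-C2. Within the stretch itself, C4-C2 is half changed at 41% of the stretch of the path in which the bonds change, while O9-C6 is half changed at 65% of that stretch. The path runs in one stage.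

The same two bonds, C4-C2 and O9-C6, are then the ones to read once more: 75% into the stretch of the path in which the bonds change, the electronic energy at B3LYP-D3(BJ)/def2-SVP in the gas phase stands at 7.8 kcal/mol below the complex of the two partners; C4-C2 is 1.57 Å long (bond order 0.93), O9-C6 is 1.85 Å long (0.65). The path goes on beyond the point at 75% of that stretch: the energy there is still 36.2 kcal/mol above the minimum at the product end of the path. The step comes out with a -44.0 kcal/mol reaction energy between the minima at the two ends of the path, in electronic energy at B3LYP-D3(BJ)/def2-SVP in the gas phase.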